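How high is the climb in this step, and what does its transition state look like, when all you have at the start is the drawing?

Let us begin with what the forecaster could see, and what not. It had the structures, the bonds that change, the level and the medium in front of it, and it had no number of the calculation at all. You are in the same seat now, so take the drawing as it stood: `COc1ccc([Se@:8](=[O:5])[C@H:7](C)[CH3:2])cc1>>COc1ccc([Se:8][OH:5])cc1.C[CH:7]=[CH2:2]`. As drawn, from left to right, this step is a selenoxide syn elimination.

Read the left side atom by atom. Se8 carries three groups: an aryl ring with a methoxy group para to selenium, the oxygen O5 through a double bond, and the carbon C7. C7 bears a methyl group and the carbon C2, and C2 carries H2 among its hydrogens. Now read the right side. The former H2 sits on O5, O5 stays on Se8 as their double bond drops to a single bond, and the aryl ring stays on selenium as well. The three carbons stand apart as a molecule of their own, and the C2-C7 bond rises to a double bond. One bond forms, H2-O5, and two break, H2-C2 and C7-Se8.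

Everything beyond the drawing had to be reasoned. The forecaster pictured a cyclic transition state with O5 reaching for H2 on C2. It reasoned that the selenium-oxygen bond was strongly polarised. It thought the oxygen basic and ready to take a proton. It judged the carbon-selenium bond weak. It assumed that the para methoxy group would make O5 a slightly better proton acceptor. It reasoned that the methyl group on C7 would stabilise positive character at C7 as the bond to selenium stretched. The forecaster concluded that the step should be facile. The forecaster guessed a figure for the barrier from these points alone.

For the geometry, the forecaster expected C7-Se8 to be strongly stretched at the transition state. It expected the hydrogen transfer to stand roughly midway between C2 and O5. It concluded that both motions would be under way and neither complete, and that the transition state would be central.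

Now turn to what the calculation gives, beginning at the saddle point. The optimised structure there has a single imaginary frequency of 978i cm-1. Which bonds move in that mode? H2-O5 makes up 54% of the stretching of the three forming and breaking bonds in the imaginary mode, and H2-C2 makes up 46% of the stretching of the three forming and breaking bonds in the imaginary mode. C7-Se8 makes up 0% of the stretching of the three forming and breaking bonds in the imaginary mode.

Take the bond that H2 leaves. The calculation has H2-C2 at 1.10 Å at the reactant end of the path and H2-C2 at 1.31 Å at the transition state. The forecast of 1.35 Å for H2-C2 came out 0.04 Å too long, which counts as a hit. On the oxygen side the structure shows H2-O5 at 1.32 Å, and the path ends with H2-O5 at 0.98 Å at the product end of the path.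

Next comes the bond to selenium. Its two lengths in the computed path are C7-Se8 at 2.03 Å at the reactant end of the path and C7-Se8 at 2.54 Å at the transition state. The forecast of 2.50 Å for C7-Se8 came out 0.04 Å too short, which counts as a hit. The four atoms H2, C2, C7 and Se8 lie at an angle H2-C2-C7-Se8 of 5° at the transition state.

A second measure comes from the electrons. The charges are IAO charges and the bond orders are of Wiberg's kind, in the IAO basis, at B3LYP-D3(BJ)/def2-SVP. The two bonds to H2 carry an H2-C2 bond order of 0.51 at the transition state and an H2-O5 bond order of 0.38. The bond order of C7-Se8 at the transition state, 0.40, is smaller than that of H2-C2, 0.51. Between C2 and C7 the calculation has a C2-C7 bond order of 1.34 at the transition state.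

Two atoms are worth comparing along the path. Selenium appears as Se8 with a charge of 1.06 e at the reactant end of the path and Se8 with a charge of 0.69 e at the transition state. For the moving hydrogen the pair is H2 with a charge of 0.15 e at the reactant end of the path and H2 with a charge of 0.23 e at the transition state.

Now put the bonds side by side. H2-O5 has covered 45% of the way to its product bond order, and H2-C2 has covered 47% of the way to its product bond order. C7-Se8 has covered 51% of the way to its product bond order. H2-C2 and H2-O5 are about equally far along at the transition state, and at the transition state, C7-Se8 and H2-C2 are about equally far along. On average the three forming and breaking bonds stand at 48% of their change in bond order at the transition state. The blind forecast that the transition state would be central holds: this is a central transition state. Along the path H2-C2 and H2-O5 change together, and along the path the bonds change in one stage.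

Only the energy is left, which was your first question. The level is ωB97M-V/def2-TZVP//B3LYP-D3(BJ)/def2-SVP in the gas phase and the energies are given in electronic energy, unless something else is named; a barrier is counted from the reactant at its lowest located minimum. For the step as a whole there is a 5.6 kcal/mol reaction energy in electronic energy between the separate, relaxed molecules of the two sides at ωB97M-V/def2-TZVP//B3LYP-D3(BJ)/def2-SVP in the gas phase. The climb itself stands at a 26.4 kcal/mol barrier in electronic energy above the reactant at its lowest located minimum at ωB97M-V/def2-TZVP//B3LYP-D3(BJ)/def2-SVP in the gas phase. The blind forecast of 20.0 kcal/mol for the barrier in electronic energy above the reactant at its lowest located minimum at ωB97M-V/def2-TZVP//B3LYP-D3(BJ)/def2-SVP in the gas phase came out 6.4 kcal/mol too low.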